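Bonds to break in `COC(=O)[C@:6]12[CH:1]=[CH:2][C@H:9]([CH2:7][CH2:4]1)[C:11](C#N)=[C:10]2C#N>>COC(=O)[c:6]1[cH:1][cH:2][cH:9][c:11](C#N)[c:10]1C#N.[CH2:7]=[CH2:4]`: C6-C4 and C9-C7, and no new bond between atoms that start apart. The step drawn here, read from left to right, is a retro-Diels-Alder loss of an alkene from a bicyclooctadiene to an arene.

The reactant `COC(=O)[C@:6]12[CH:1]=[CH:2][C@H:9]([CH2:7][CH2:4]1)[C:11](C#N)=[C:10]2C#N` is a cage with two bridgehead carbons, C6 and C9, joined by three two-carbon bridges. Any two of the bridges, with the two bridgeheads, make a six-membered ring. One bridge is C1 and C2, joined by a double bond and each carrying one hydrogen, with C1 on C6 and C2 on C9. The second bridge is C10 and C11, also joined by a double bond, each carrying a cyano group, with C10 on C6 and C11 on C9. The third bridge is saturated: two methylene groups, C4 on C6 and C7 on C9. Bridgehead C6 carries the methyl ester group and no hydrogen, and bridgehead C9 carries one hydrogen. Both bridgeheads are stereocentres as drawn.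

C6-C4 breaks and C9-C7 breaks, and the saturated bridge leaves as a molecule of its own, the ethylene `[CH2:7]=[CH2:4]`, in which C7-C4 rises to a double bond. In the other product, `COC(=O)[c:6]1[cH:1][cH:2][cH:9][c:11](C#N)[c:10]1C#N`, the carbons C6, C1, C2, C9, C11 and C10 make up the arene ring. C6-C1, C6-C10, C2-C9 and C9-C11 gain double-bond character there, and C1-C2 and C11-C10, drawn double in the reactant, are ring bonds of the arene. C6 bears the ester group, C10 and C11 bear the cyano groups, and C1, C2 and C9 bear one hydrogen each. This product has no stereocentre.

Counted from the reactant at its lowest located minimum; in this class one molecule passes through the saddle point; all at B3LYP-D3(BJ)/def2-SVP in the gas phase, the geometries and harmonic frequencies too. Vibrations keep half a quantum each even at absolute zero: the zero-point energy; its change on the way to the saddle point goes into the barrier. A correction of -2.7 kcal/mol leads from 28.6 kcal/mol in electronic energy to 25.9 kcal/mol with zero-point energy. In the 113 reactions counted for this class the median correction is -2.7 kcal/mol, four in five from -3.0 kcal/mol to -2.5 kcal/mol. For a further reaction of the class: its electronic barrier less 2.7 kcal/mol, margin 0.3 kcal/mol: enough in at least four of five counted reactions. 28.6 kcal/mol less 2.7 kcal/mol leaves 25.9 kcal/mol; computed: 25.9 kcal/mol; the gap, 0.0 kcal/mol, lies inside the margin. This step's electronic barrier is better taken from ωB97M-V/def2-TZVP, which on the same geometries gives 35.6 kcal/mol.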